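Can you walk me through what happens at the silicon in this step, and what it costs?

In `Fc1ccccc1/[CH:1]=[CH:3]/[CH2:6][SiH3:5]>>Fc1ccccc1[C@@H:1]([CH:3]=[CH2:6])[SiH3:5]`, Si5-C1 forms. In the same step, Si5-C6 breaks. The step drawn here, read from left to right, is a 1,3-silyl shift of an allylsilane.

Start with the neighbours of those atoms. In the reactant, the silyl group sits on the methylene carbon C6, and C1, which carries the fluorophenyl ring, is joined to C3 by a double bond. In the product, Si5 sits on C1, the carbon with the ring, and C6 has become the end of a vinyl group. The drawing therefore asks for a second change in the carbon chain: C3-C1 drops to a single bond, and C6-C3 rises to a double bond.

That leaves several open questions. How long are the two silicon-carbon contacts at the transition state? How far has each bond travelled there? Where does that point lie between reactant and product?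

The optimised structure has lengths of 2.37 Å for Si5-C1 and 2.39 Å for Si5-C6 at the transition state. For scale, the path starts with Si5-C6 at 1.90 Å at the reactant end of the path and ends with Si5-C1 at 1.92 Å at the product end of the path.

To follow the progress of each bond, note that by bond order is meant the Wiberg bond order in the IAO basis, by charge the IAO charge, at B3LYP-D3(BJ)/def2-SVP. The saddle point carries an Si5-C1 bond order of 0.23 at the transition state and an Si5-C6 bond order of 0.22. Si5-C1 has covered 24% of the way to its product bond order, while Si5-C6 has covered 78% of the way to its product bond order. Put directly, at the transition state, Si5-C1 is less advanced than Si5-C6.

And the carbon chain? There the same structure has a C6-C3 bond order of 1.32 at the transition state and a C3-C1 bond order of 1.21.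

What about the position of this point on the path? On average the two forming and breaking bonds stand at 51% of their change in bond order, and this is a central transition state. The path runs in one stage.

What charge does the silicon carry on its way across? The calculation has Si5 with a charge of 0.63 e at the reactant end of the path and Si5 with a charge of 0.74 e at the transition state.

Now for the cost: what follows is electronic energy at ωB97M-V/def2-TZVP on geometries from B3LYP-D3(BJ)/def2-SVP in the gas phase wherever nothing else is named, with each barrier counted from the minimum at the reactant end of the path. How high is the climb? The calculation gives a barrier in electronic energy above the minimum at the reactant end of the path at ωB97M-V/def2-TZVP//B3LYP-D3(BJ)/def2-SVP in the gas phase that comes to 46.4 kcal/mol.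

Where does the step end? The path closes with a 4.3 kcal/mol reaction energy in electronic energy between the minima at the two ends of the path at ωB97M-V/def2-TZVP//B3LYP-D3(BJ)/def2-SVP in the gas phase.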